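`C[C@@H:5]1[CH:9]=[C:6](C(F)(F)F)[CH2:7][S:3]1(=O)=O>>C/[CH:5]=[CH:9]/[C:6](C(F)(F)F)=[CH2:7].O=[S:3]=O`

`C[C@H:5]1[CH:9]=[C:6](C2CCC2)[CH2:7][S:3]1(=O)=O>>C/[CH:5]=[CH:9]/[C:6](C1CCC1)=[CH2:7].O=[S:3]=O`

Read from left to right, both reactions drawn here are of one class: each is a cheletropic loss of sulfur dioxide from a 3-sulfolene to a diene.

Same in both the trifluoromethyl member and the cyclobutyl member: a five-membered ring of one sulfur and four carbons, the sulfur carrying two oxygens, with one double bond in the ring and a methyl group on a ring carbon. By label, the ring runs S3, C5, C9, C6, C7 and back to S3. C5 bears the methyl, C9-C6 is the ring double bond, and C7 is a methylene. Two bonds break, the same two in both reactions: C5-S3 and C7-S3, which are the sulfur's two ties to carbon. As drawn, no bond forms between atoms that were unbonded. Within the carbon chain, C5-C9 rises to a double bond, C6-C7 rises to a double bond, and C9-C6 drops to a single bond. The one group that changes sits on C6: a trifluoromethyl group in one member, a cyclobutyl group, attached through one carbon of its four-membered ring, in the other. C6 has no bond to sulfur. It stands next to C7, one of the two carbons that part from S3. Products: sulfur dioxide in both, plus an open-chain diene with the methyl on C5, the varied group on C6 and C7 as the terminal methylene, its C5-C9 double bond drawn trans.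

One set of geometries, from B3LYP-D3(BJ)/def2-SVP, serves both levels; two barriers that lie 1.0 kcal/mol or less apart count as too close to call; the zero of both barriers is the reactant at its lowest located minimum; the barriers are told in electronic energy, in the gas phase. At B3LYP-D3(BJ)/def2-SVP the barrier is 20.1 kcal/mol for the trifluoromethyl member and 19.7 kcal/mol for the cyclobutyl member, a gap of 0.4 kcal/mol: too close to call. The trifluoromethyl member's barrier stands at 33.3 kcal/mol and the cyclobutyl member's at 34.5 kcal/mol at ωB97M-V/def2-TZVP; the trifluoromethyl member's is the lower by 1.2 kcal/mol. From B3LYP-D3(BJ)/def2-SVP to ωB97M-V/def2-TZVP the trifluoromethyl member's barrier moves by +13.2 kcal/mol and the cyclobutyl member's by +14.8 kcal/mol; with its sign, as the cyclobutyl member's barrier less the trifluoromethyl member's, the gap reads -0.4 kcal/mol and then +1.2 kcal/mol: a move of 1.6 kcal/mol. Over 397 counted pairs, made of 293 reactions of this class, 13.9 kcal/mol is the median size of a barrier's move and 0.6 kcal/mol that of a gap's; eight of ten gaps move by 1.1 kcal/mol or less; 225 of the pairs have a gap that is called at B3LYP-D3(BJ)/def2-SVP: at ωB97M-V/def2-TZVP the order is kept in 188 of these, turned round in none and too close to call in 37; the count holds this pair too. Where a further pair of the class comes in, what the gap is at B3LYP-D3(BJ)/def2-SVP serves as the estimate at ωB97M-V/def2-TZVP, and 1.1 kcal/mol is what eight of ten keep within; against a gap's 0.6 kcal/mol, a barrier's own median move is 13.9 kcal/mol: twice as much or more; the 1.1 kcal/mol comes from the spread of the gaps' moves and holds nothing of the error of either level. This pair's own move of the gap, 1.6 kcal/mol, lies beyond the 1.1 kcal/mol of eight in ten; the order of the two is too close to call at B3LYP-D3(BJ)/def2-SVP and called at ωB97M-V/def2-TZVP, with the trifluoromethyl member the lower.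

How often such an estimate holds was counted on some computed cases of the class; for further cases it may hold less often.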